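Take the drawing in front of you and read off the groups that sit at the reacting atoms: `Cl[C:5]#[N+:2][N-:1]c1ccccc1.COC(=O)OC[C:7]#[CH:3]>>COC(=O)OC[c:7]1[c:5](Cl)[n:2][n:1](-c2ccccc2)[cH:3]1`. As drawn, from left to right, this step is a 1,3-dipolar cycloaddition of a nitrile imine to an alkyne.

What sits on C5? A chlorine atom, and C5 is joined to N2 by a drawn triple bond. N2 has the formal plus charge and links on to N1, which has the formal minus charge and carries a phenyl ring. So the nitrile imine has chlorine at its carbon end and phenyl at its nitrogen end.

And the partner? You have a terminal alkyne. C3 carries one hydrogen, and C7, at the other end of the triple bond, carries a methylene group. That methylene group is bound to an oxygen atom of a methyl carbonate group, which puts the carbonate one carbon away from C7.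

What stands on the right-hand side? You have a single molecule built on a ring of five atoms, in the sequence C7, C5, N2, N1, C3 and back to C7.

Which bonds are new? Two bonds form. C5-C7 forms between the carbon with the chlorine and the carbon with the methylene group. N1-C3 forms between the nitrogen with the phenyl ring and the carbon with the hydrogen. Which bonds are gone? None breaks as drawn. C5-N2 and C7-C3, both drawn triple on the left, are ring bonds on the right. The product is drawn with formal charges on neither N2 nor N1.

One set of geometries, optimised at B3LYP-D3(BJ)/def2-SVP, serves both levels; each reaction energy is taken between the separate, relaxed molecules of the two sides; the comparison is of electronic energies in the gas phase. This step's reaction energy reads -110.4 kcal/mol at B3LYP/def2-SVP and -118.2 kcal/mol at B3LYP-D3(BJ)/def2-SVP; the shift is -7.8 kcal/mol. Over 384 counted steps of this class, the shift has a median of -7.7 kcal/mol, eight of ten from -9.7 kcal/mol to -5.3 kcal/mol; among those counted, this step lies inside that span. For a further step in this class, the estimate of the reaction energy at B3LYP-D3(BJ)/def2-SVP is the value at B3LYP/def2-SVP less 7.7 kcal/mol, allowing 2.4 kcal/mol, as far as that span reaches from the median; the margin tells how well the one level can stand in for the other in this class, not how accurate either is. Worked on this step, -110.4 kcal/mol less 7.7 kcal/mol makes -118.1 kcal/mol, where B3LYP-D3(BJ)/def2-SVP gives -118.2 kcal/mol, a gap of 0.1 kcal/mol, inside the margin.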